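Question: for the ring closure `[CH:4]#[N+:3][O-:6].COC(=O)[C:9](Cl)=[CH2:2]>>COC(=O)[C@:9]1(Cl)[O:6][N:3]=[CH:4][CH2:2]1`, how high is the barrier, and how does the number depend on the level at which the energy is taken?

Answer. Two new bonds are required: C4-C2 forms and O6-C9 forms. No bond of either reactant is lost outright. In `[CH:4]#[N+:3][O-:6]` the carbon C4 is triply bonded to N3, which carries a formal positive charge, and N3 is bonded to O6, which carries a formal negative charge. C4-N3 drops to a double bond in the product. In `COC(=O)[C:9](Cl)=[CH2:2]` the methylene carbon C2 is doubly bonded to C9, and C9 bears both the chlorine atom and the methyl ester group. C2-C9 drops to a single bond. The carbon end of the three-atom unit goes to the methylene carbon, the oxygen end to the substituted carbon. The product `COC(=O)[C@:9]1(Cl)[O:6][N:3]=[CH:4][CH2:2]1` holds a five-membered ring in which C9 has become a stereocentre bonded to oxygen, chlorine, the ester carbon and C2.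

At the saddle point the reacting atoms C4, N3, O6, C9 and C2 form a ring of five atoms, and the ester carbonyl group is s-cis to the reacting C2-C9 double bond. The saddle point and the minima on both sides were optimised at B3LYP-D3(BJ)/def2-SVP in the gas phase; each other level enters as a single point on those structures.

What does the climb to this saddle point cost at the geometry's own level? What do the other levels give for it? How much energy is set free by the ring closure at each of them?

A word on convention comes before any energy: what follows is electronic energy at B3LYP-D3(BJ)/def2-SVP in the gas phase wherever nothing else is named, with each barrier counted from the separated molecules.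

For the barriers, with the saddle point and the minima on both sides kept as optimised at B3LYP-D3(BJ)/def2-SVP, the barrier in electronic energy above the separated molecules in the gas phase comes to 7.0 kcal/mol at B3LYP-D3(BJ)/def2-SVP, 11.1 kcal/mol at B3LYP/6-31G(d), 5.5 kcal/mol at B3LYP-D3(BJ)/6-31G(d), 8.7 kcal/mol at PBE0-D3(BJ)/def2-TZVP and 12.4 kcal/mol at ωB97M-V/def2-TZVP.

The reaction energies come next, in the order of the level names. The geometry's own level yields a reaction energy in electronic energy between the separate, relaxed molecules of the two sides at B3LYP-D3(BJ)/def2-SVP in the gas phase that comes to -42.4 kcal/mol. The single points then supply a reaction energy in electronic energy between the separate, relaxed molecules of the two sides at B3LYP/6-31G(d)//B3LYP-D3(BJ)/def2-SVP in the gas phase that comes to -42.6 kcal/mol. With the next level the calculation finds a reaction energy in electronic energy between the separate, relaxed molecules of the two sides at B3LYP-D3(BJ)/6-31G(d)//B3LYP-D3(BJ)/def2-SVP in the gas phase that comes to -47.5 kcal/mol. Next comes a reaction energy in electronic energy between the separate, relaxed molecules of the two sides at PBE0-D3(BJ)/def2-TZVP//B3LYP-D3(BJ)/def2-SVP in the gas phase that comes to -47.1 kcal/mol. The remaining level has a reaction energy in electronic energy between the separate, relaxed molecules of the two sides at ωB97M-V/def2-TZVP//B3LYP-D3(BJ)/def2-SVP in the gas phase that comes to -49.2 kcal/mol.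

Now the shifts of the barrier, level by level in that same order. Set against B3LYP-D3(BJ)/def2-SVP, B3LYP/6-31G(d)//B3LYP-D3(BJ)/def2-SVP raises the barrier, counted from the separated molecules, by 4.1 kcal/mol, both in electronic energy in the gas phase. Set against B3LYP-D3(BJ)/def2-SVP, B3LYP-D3(BJ)/6-31G(d)//B3LYP-D3(BJ)/def2-SVP lowers the barrier, counted from the separated molecules, by 1.5 kcal/mol, both in electronic energy in the gas phase. Set against B3LYP-D3(BJ)/def2-SVP, PBE0-D3(BJ)/def2-TZVP//B3LYP-D3(BJ)/def2-SVP raises the barrier, counted from the separated molecules, by 1.7 kcal/mol, both in electronic energy in the gas phase. Set against B3LYP-D3(BJ)/def2-SVP, ωB97M-V/def2-TZVP//B3LYP-D3(BJ)/def2-SVP raises the barrier, counted from the separated molecules, by 5.3 kcal/mol, both in electronic energy in the gas phase.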